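`O=[N+]([O-])c1ccc(/[CH:3]=[CH:4]/[O:1][CH2:5][C:2]#[CH:7])cc1>>O=[N+]([O-])c1ccc([C@H:3]([CH:7]=[C:2]=[CH2:5])[CH:4]=[O:1])cc1`

`c1ccc(O/[CH:3]=[CH:4]/[O:1][CH2:5][C:2]#[CH:7])cc1>>c1ccc(O[C@@H:3]([CH:7]=[C:2]=[CH2:5])[CH:4]=[O:1])cc1`

Read from left to right, both reactions drawn here are of one class: each is a propargyl Claisen-type [3,3]-sigmatropic rearrangement to an allene.

One swap separates the two reactants: C3 carries a 4-nitrophenyl group in the 4-nitrophenyl member and a phenoxy group in the phenoxy member. Everything else in the two reactants is identical. In the 4-nitrophenyl member, a carbon of the benzene ring is bonded straight to C3, and the nitro group stands opposite that carbon on the ring. In the phenoxy member, an oxygen is bonded to C3, and that oxygen carries an unsubstituted phenyl ring. In both members, then, the changed group sits on an atom that gains a bond.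

Each reactant is an ether. O1 is bonded to C4 of the alkene and to C5, a methylene carbon. C5 is bonded to C2, and C2 is triply bonded to C7, the alkyne carbon that carries a hydrogen.

In both reactions C3-C7 forms and O1-C5 breaks, and the reacting atoms form a ring of six atoms in the transition state. C3-C4 drops to a single bond, C4-O1 rises to a double bond, and C5-C2 rises to a double bond. C2-C7, drawn triple in the reactant, is drawn double in the product.

Each product is an aldehyde and an allene: C4 is the carbonyl carbon, O1 the carbonyl oxygen, and C7, C2 and C5 make up the allene, with C5 as its methylene end. C3 is a stereocentre as drawn, bearing a hydrogen, C4, C7 and the changed group.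

No structure is optimised anew in the solvent model: the geometries are the gas-phase ones; either member's barrier starts from the reactant at its lowest located minimum; a gap is called only where it is larger than 1.0 kcal/mol; all barriers here are electronic energies from one level, B3LYP-D3(BJ)/def2-SVP.

In the gas phase the calculation gives 27.6 kcal/mol for the 4-nitrophenyl member and 24.0 kcal/mol for the phenoxy member; between the two lies a gap of 3.6 kcal/mol, the phenoxy member being the lower.

In a conductor-like polarizable continuum model of toluene, the 4-nitrophenyl member has a barrier of 28.1 kcal/mol and the phenoxy member one of 24.4 kcal/mol; the gap is 3.7 kcal/mol, and the lower barrier is the phenoxy member's.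

The change from the gas phase to the conductor-like model of toluene moves the 4-nitrophenyl member's barrier by +0.5 kcal/mol and the phenoxy member's by +0.4 kcal/mol; the gap between the two, counted as the phenoxy member's barrier less the 4-nitrophenyl member's, changes from -3.6 kcal/mol to -3.7 kcal/mol, by 0.1 kcal/mol.

For the 79 pairs counted in this class, which 54 reactions make up, the same change of medium moves a barrier by 0.3 kcal/mol in the median and a pair's gap by 0.2 kcal/mol, sizes without sign; eight of ten gaps move by 0.3 kcal/mol or less; 64 of the pairs have a gap that is called in the gas phase: in the conductor-like model of toluene the order is kept in 64 of these, turned round in none and too close to call in none; this pair is among those counted.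

Turning to a further pair of the class, take the gap in the gas phase as the estimate of the gap in the conductor-like model of toluene, usually to within 0.3 kcal/mol; against a gap's 0.2 kcal/mol, a barrier's own median move is 0.3 kcal/mol: more, but not twice as much; these numbers are on the change of medium alone, not on how true the continuum model is.

This pair's gap moves by 0.1 kcal/mol, within the 0.3 kcal/mol that eight of ten keep; the order of the two holds, with the phenoxy member the lower in the gas phase as in the conductor-like model of toluene.

How often such an estimate holds was counted on some computed cases of the class; for further cases it may hold less often.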